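The reactant `N[CH:3]1[O:2][CH2:4][O:6]1` is a four-membered ring built from two carbons and two oxygens that alternate around it. C3 carries an amino group and one hydrogen and is bonded to both ring oxygens, O2 and O6. C4 is an unsubstituted methylene carbon, bonded to the same two oxygens. The products are `N[CH:3]=[O:2]`, which keeps the nitrogen, C3 and O2, and `[O:6]=[CH2:4]`, which is made of C4 and O6. The ring is therefore divided across its middle. C3-O6 breaks and C4-O2 breaks. C3-O2 rises to a double bond, and C4-O6 rises to a double bond as well. The only difference between the two breaking bonds, as drawn, is the amino group next to one of them.

From the structures the forecaster reasoned that a cleavage of both ring bonds at an equal pace would be unfavourable for the new pi bonds. It therefore expected one breaking bond to run in front of the other. The forecaster argued that the nitrogen lone pair next to C3 could support positive character growing on that carbon. The methylene carbon C4 was thought to have no such help, so the forecaster expected C3-O6 to change before C4-O2. It pictured C4-O2 lengthening only beyond the transition state, so that the path would run in two stages through a single transition state. The transition state itself was expected to be central. The forecaster reasoned that opening the small ring and the support of the amino group should keep the barrier moderate.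

To follow the path, two conventions are needed: bond orders are Wiberg bond orders in the IAO basis, and energies are given in electronic energy at B3LYP-D3(BJ)/def2-SVP in the gas phase, unless something else is named, and a barrier is counted from the minimum at the reactant end of the path. The place to look at the beginning of the stretch is the pair of ring bonds named above, one at the substituted carbon and one at the methylene carbon: at 4% of the stretch of the path in which the bonds change the electronic energy at B3LYP-D3(BJ)/def2-SVP in the gas phase is 5.6 kcal/mol above the minimum at the reactant end of the path, with C3-O6 at 1.57 Å (bond order 0.77), C4-O2 at 1.43 Å (0.93). The next thing to locate is the top of the profile, and the transition state comes at 49% of the stretch of the path in which the bonds change. Regarding this position, the blind forecast that the transition state would be central holds: judged by how far the bond changes have come, the transition state is central. At that top the two breaking bonds can be set side by side, where C3-O6 is further along than C4-O2 at the transition state. The height of the top is a barrier in electronic energy above the minimum at the reactant end of the path at B3LYP-D3(BJ)/def2-SVP in the gas phase that comes to 22.0 kcal/mol. A single-point energy on the same geometries yields a barrier in electronic energy above the minimum at the reactant end of the path at ωB97M-V/def2-TZVP//B3LYP-D3(BJ)/def2-SVP in the gas phase that comes to 23.7 kcal/mol. For the height, the blind forecast of 27.0 kcal/mol for the barrier in electronic energy above the minimum at the reactant end of the path at B3LYP-D3(BJ)/def2-SVP in the gas phase lies 5.0 kcal/mol over the calculated value.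

How do the two cleavages spread over the stretch? In the calculation C3-O6 reaches half of its change at 38% of the stretch of the path in which the bonds change, and C4-O2 reaches half of its change at 57% of that stretch. The blind forecast that C3-O6 would change before C4-O2 along the path has the numbers leaning in its favour: they put C3-O6 ahead, though not by enough on every measure for a firm call. As to the course of the path as a whole, the forecast that the path would run in two stages does not hold: along the path the bonds change in one stage. What remains is the product end, where the two carbonyl fragments face each other across the former ring: at 100% of the stretch of the path in which the bonds change the electronic energy at B3LYP-D3(BJ)/def2-SVP in the gas phase is 2.8 kcal/mol below the minimum at the reactant end of the path, with C3-O6 at 2.41 Å (bond order 0.02), C4-O2 at 2.08 Å (0.14).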